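`[H]/N=[CH:3]/[N:9]([O-:6])[C:1]#[NH+]`

Two bonds carry this step: C1-C3 forms and C3-N9 breaks. Written with its labels, the reaction is `[H]/N=[CH:3]/[N:9]([O-:6])[C:1]#[NH+]>>[H]/N=[C:1](/[CH:3]=N/[H])[N:9]=[O:6]`.

In the starting material `[H]/N=[CH:3]/[N:9]([O-:6])[C:1]#[NH+]`, N9 sits in the middle. It holds the oxide oxygen O6, the imine carbon C3 and the carbon C1 of the protonated cyano group. In the product `[H]/N=[C:1](/[CH:3]=N/[H])[N:9]=[O:6]`, C3 has left N9 and is attached to C1. N9 keeps C1 and O6 as its only neighbours. O6 is drawn with a negative charge on the left, and N9-O6 rises to a double bond on the right while the triple bond from C1 to the protonated nitrogen drops to a double bond, so the formal charges of the starting material are gone in the product. The imine carbon thus moves from the nitrogen to the neighbouring carbon, a shift over one position. At the saddle point the reacting atoms C1, C3 and N9 form a ring of three atoms.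

The structures of the saddle point and of the minima on both sides were found at B3LYP-D3(BJ)/def2-SVP in the gas phase. The other levels are energies taken on those same structures.

What does a synthetic chemist want from such a result? How high is the climb for this migration? How much does that number move when the dispersion term is left out? How much does it move when the energy is taken at M06-2X/def2-TZVP?

A word on conventions comes before any answer: unless something else is named, an energy here is an electronic energy at B3LYP-D3(BJ)/def2-SVP in the gas phase, and a barrier is counted from the minimum at the reactant end of the path.

The shifts come before the barriers. For the dispersion term the calculation gives a plain answer: at B3LYP-D3(BJ)/def2-SVP, in electronic energy, the D3(BJ) dispersion term moves the barrier, counted from the minimum at the reactant end of the path, by 0.2 kcal/mol, which counts as about the same. For the change of level the calculation finds this: going from B3LYP-D3(BJ)/def2-SVP to M06-2X/def2-TZVP//B3LYP-D3(BJ)/def2-SVP, in electronic energy in the gas phase, moves the barrier, counted from the minimum at the reactant end of the path, by 0.6 kcal/mol, which counts as about the same.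

Now the barriers themselves. According to the calculation, keeping the structures of the saddle point and of the minima on both sides as B3LYP-D3(BJ)/def2-SVP gave them, the barrier in electronic energy above the minimum at the reactant end of the path in the gas phase is 32.7 kcal/mol at B3LYP-D3(BJ)/def2-SVP, 32.9 kcal/mol at B3LYP/def2-SVP and 32.1 kcal/mol at M06-2X/def2-TZVP.

The reaction energies go in the same order of levels. At the geometry's own level the calculation gives a -18.1 kcal/mol reaction energy in electronic energy between the minima at the two ends of the path at B3LYP-D3(BJ)/def2-SVP in the gas phase. With the dispersion term left out it gives a -17.5 kcal/mol reaction energy in electronic energy between the minima at the two ends of the path at B3LYP/def2-SVP//B3LYP-D3(BJ)/def2-SVP in the gas phase. The remaining level yields a -21.5 kcal/mol reaction energy in electronic energy between the minima at the two ends of the path at M06-2X/def2-TZVP//B3LYP-D3(BJ)/def2-SVP in the gas phase.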